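A chlorine and a sulfonyl group sit beside the moving bond in molecule A, `c1([nH][cH:11][c:9](-[c:3]2[c:4]([Cl:7])ccc[cH:5]2)[c:6](c1C#N)[S:8](=[O:2])(C)=O)=O`, and in molecule B, `c1(cnccc1)S(=O)(=O)[n:15]1cc(CNC)[cH:16][c:13]1-[c:14]1[c:19](ncc[cH:12]1)[Cl:18]`. In each the step is the passage of two linked aromatic rings through one plane. In molecule A a chlorophenyl ring joins a pyridone ring through C9-C3, while in molecule B a chloropyridine ring joins a pyrrole ring through C14-C13. Both geometries and energies were computed with OrbMol v2, a neural network potential. The sulfonyl group is methylsulfonyl in molecule A and pyridylsulfonyl in molecule B. These molecules differ in more than the groups next to the axis. The pyridone ring of molecule A carries a nitrile on the carbon between C6 and the carbonyl carbon, and its nitrogen, bearing a hydrogen, lies across the ring from C6. The pyrrole ring of molecule B carries a methylaminomethyl chain on the carbon bonded to C16, and the ring nitrogen of its chloropyridine is bonded to C19.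

Next to the axis of molecule A, C11 bears a hydrogen, C6 bears a sulfonyl group, C5 bears a hydrogen and C4 bears a chlorine. Going through the plane brings C6 of molecule A past C5 and C11 past C4. The potential aims to copy ωB97M-V with def2-TZVPD. The angle between the two ring planes of molecule A reads 10° at the top, against about 75° at the outset and about 80° at the finish. The dihedral angle C6-C9-C3-C4 of molecule A measures 163° at the top, and where C6 of molecule A passes C5, the nearest approach is O2···H5 at 2.08 Å. On the edge where C11 of molecule A faces C4, the closest contact at the top is H11···Cl7 at 2.26 Å. C9-C3 of molecule A is 1.49 Å at the outset, 1.50 Å at the top and 1.49 Å at the finish, and at the outset the angle C11-C9-C3 of molecule A is 117°, at the top 120°, at the finish 117°. The group joined through S8-C6 of molecule A turns as well. The zero is the starting form, in gas-phase electronic energy. The rotation path crosses a saddle point 22.8 kcal/mol above the start for molecule A. One starting conformer of each molecule was followed. End minus start of molecule A is 0.9 kcal/mol, too little to call one the lower.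

The second structure turns a pyridine ring against a pyrrole ring, with the sulfonyl group on the ring nitrogen of the pyrrole. Of the four atoms beside the axis of molecule B, C12 bears a hydrogen, C19 bears a chlorine, C16 bears a hydrogen and N15 bears a sulfonyl group. In the flat form of molecule B C19 lines up with C16, and C12 with N15. The twist about C14-C13 of molecule B is about 75° at the outset, 8° at the top and about 75° at the finish. At the top, where C19 of molecule B meets C16, Cl18···H16 is down to 2.35 Å. The corresponding passage requires a barrier of 14.3 kcal/mol for molecule B. One saddle point was located per molecule, and more may exist. Counted from the start, the final form of molecule B is 1.6 kcal/mol higher. The barrier of molecule A is 8.5 kcal/mol higher than that of molecule B.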